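Which bonds have to change in `n1c(c(ccc1)-c1ccc(cc1)Cn1[c:4]([Cl:3])c(nc1CCCC)CO)C(O)=O.C1C[NH:6]CC1>>C(CCc1n(Cc2ccc(cc2)-c2c(nccc2)C(=O)O)[c:4]([NH+:6]2CCCC2)c(CO)n1)C.[Cl-:3]`? C4-N6 forms and C4-Cl3 breaks. In kind, the step is an attack of a neutral amine on a heteroaryl carbon that bears chlorine. The pyrrolidine is a ring of five atoms. The substrate holds a five-membered ring with two nitrogens. C4 is a member of that ring and carries Cl3 in the reactant. In the product N6 carries a positive formal charge and Cl3 stands alone as an anion.

What has to be known before a barrier for this step means anything? Which kind of energy is quoted? From which zero is it counted? How far apart do the answers lie for this one saddle point?

The convention comes first: gas-phase electronic energy is meant, measured from the separated molecules, where nothing else is named. OrbMol v2 (a neural network potential) provided both energies and geometries. On that convention this step has a barrier that comes to 26.1 kcal/mol in electronic energy above the separate molecules. The path began from a single starting conformer.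

What becomes of that number once the vibrations enter? The free energy here treats its low modes after Grimme: the entropy of each vibration lies between that of a harmonic oscillator and that of a free rotor, the softer the vibration the closer to the rotor, while zero-point energy and enthalpy stay harmonic. Free energy (298 K and 1 atm, Grimme's treatment of low modes) instead of electronic energy raises the barrier from the separate molecules by 15.7 kcal/mol. The calculation arrives at a barrier that comes to 41.8 kcal/mol in free energy above the separated molecules.

Is the zero itself beyond question? Two partners offer two of them: the separate molecules, or the bound pair that they form as one minimum. The electronic barrier is 9.8 kcal/mol higher from the complex of the two partners than from the isolated molecules. For the bound pair the saddle point has a barrier that comes to 35.9 kcal/mol in electronic energy above the complex of both partners. Beside it stands a barrier that comes to 36.5 kcal/mol in free energy above the complex of both partners.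

Where does the step lead? It has a reaction energy that comes to -16.3 kcal/mol in electronic energy between the two end minima, where the products stay together as an ion pair (the zero here is the complex, not the isolated molecules). The potential was fitted to ωB97M-V in def2-TZVPD. The energy of the saddle point was lowered by three tenths of a kcal/mol, to match DFT on similar steps.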